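On seeing the two structures, the forecaster thought first of a small ring that carries a great deal. Let us put them on the board. The reactant is `N[N@@H+:2]1[C-:1]=[CH:9]1`, a ring of three atoms: N2, which bears a hydrogen, an amino group and the formal positive charge; C1, which bears the formal negative charge; and C9, joined to C1 by a double bond. The product is `N[NH:2][C:1]#[CH:9]`, an open chain without formal charges. As drawn, N2-C9 breaks, and C1 and C9 end up joined by a triple bond, with N2 still attached to C1.

Now we retell the forecast. The forecaster reasoned that opening the ring would relieve the burden of the small ring and would cancel the two formal charges. It reasoned that the lone pair on C1 would already be aligned with the bond to be broken, so that the reorganisation should need nothing beyond stretching that one bond. The amino group was thought to neither obstruct nor strongly assist the step. The forecaster concluded that the barrier should be very low. It inferred that a very low barrier and a large release of energy would place the transition state early, and that N2-C9 should be stretched only a short way beyond its value in the reactant.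

We turn to the calculation and begin with the geometry, at the bond that opens the ring. The optimised reactant has an N2-C9 distance of 1.44 Å at the reactant end of the path. At the saddle point we find an N2-C9 distance of 1.98 Å at the transition state, and the forecast of 1.75 Å for N2-C9 was 0.23 Å too short.

Next we ask how far the electrons have moved at that point. A word on terms: by bond order is meant the Wiberg bond order in the IAO basis, by charge the IAO charge, at B3LYP-D3(BJ)/def2-SVP. The three reacting atoms show N2-C9 with a bond order of 0.48 at the transition state, C1-C9 with a bond order of 2.25 and N2-C1 with a bond order of 0.75. For the opening bond, N2-C9 stands at 57% of its change in bond order. As for the course of the path, along the path the bonds change in one stage. On where the saddle point lies: the blind forecast that the transition state would be early does not hold: the saddle point is central.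

What remains on the board is the energy. Our convention: what follows is electronic energy at ωB97M-V/def2-TZVP on geometries from B3LYP-D3(BJ)/def2-SVP in the gas phase wherever nothing else is named, with each barrier counted from the minimum at the reactant end of the path. Between the ring and the open chain the calculation gives a reaction energy of -38.8 kcal/mol in electronic energy between the minima at the two ends of the path at ωB97M-V/def2-TZVP//B3LYP-D3(BJ)/def2-SVP in the gas phase. How high is the climb out of the ring? We have three functionals to look at: keeping the structures of the saddle point and of the minima on both sides as B3LYP-D3(BJ)/def2-SVP gave them, the barrier in electronic energy above the minimum at the reactant end of the path in the gas phase is 29.2 kcal/mol at B3LYP-D3(BJ)/def2-SVP, 31.8 kcal/mol at M06-2X/def2-TZVP and 30.2 kcal/mol at ωB97M-V/def2-TZVP. The blind forecast of 5.0 kcal/mol for the barrier in electronic energy above the minimum at the reactant end of the path at ωB97M-V/def2-TZVP//B3LYP-D3(BJ)/def2-SVP in the gas phase was 25.2 kcal/mol too low.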